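Start with the drawing. In `C[C:9]#[N+:6][CH2-:5]` a methyl group sits on C9, N6 is the middle atom of the chain, and C5 is a bare methylene end. In `C/[CH:2]=[CH:4]/C(F)(F)F` the double bond joins C2 and C4, with a methyl group on C2 and a trifluoromethyl group on C4. Both alkene carbons carry one substituent each. On the nitrile ylide, one end carries a group and the other carries hydrogens alone. The full drawn reaction for one of the two pairings is `C[C:9]#[N+:6][CH2-:5].C/[CH:2]=[CH:4]/C(F)(F)F>>C[C:9]1=[N:6][CH2:5][C@@H:2](C)[C@@H:4]1C(F)(F)F`.

Two bonds form on each path, and the fork is simply which end meets which. Path 1 makes C9-C2 and C5-C4 and leads to `C[C:9]1=[N:6][CH2:5][C@@H:4](C(F)(F)F)[C@@H:2]1C`, where the two methyl-bearing ring carbons are neighbours and the trifluoromethyl-bearing C4 is bonded to the methylene C5. Path 2 makes C9-C4 and C5-C2 and leads to `C[C:9]1=[N:6][CH2:5][C@@H:2](C)[C@@H:4]1C(F)(F)F`, where C4 is bonded to C9 and the methyl-bearing C2 is bonded to C5. On either path C2-C4 drops to a single bond. Either way the product is a five-membered ring holding one nitrogen atom and one carbon-nitrogen double bond.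

From the structures one would expect the trifluoromethyl group to pull electron density out of the double bond. The forecaster reasoned that this would leave the larger vacant-orbital amplitude on the remote carbon C2. It also expected the ylide to bend at C9 and to put the larger share of its highest occupied orbital there. The forecaster argued that C9 should therefore reach toward C2 while C5 closed onto C4. It thought that C4 would pyramidalize readily as its new bond formed, and that this would trim the distortion cost of path 1. The forecaster reasoned that path 2 would lose that orbital matching. The forecaster expected that path 1 would have the lower barrier.

What follows is electronic energy at ωB97M-V/def2-TZVP on geometries from B3LYP-D3(BJ)/def2-SVP in the gas phase, with each barrier counted from the separated molecules, wherever nothing else is named. The blind forecast that path 1 would have the lower barrier does not hold: the barrier in electronic energy above the separated molecules at ωB97M-V/def2-TZVP//B3LYP-D3(BJ)/def2-SVP in the gas phase on path 1, 2.9 kcal/mol, and that on path 2, 3.1 kcal/mol, are about the same.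

Written as a gap, the barrier in electronic energy above the separated molecules at ωB97M-V/def2-TZVP//B3LYP-D3(BJ)/def2-SVP in the gas phase of path 2 and that of path 1 lie 0.2 kcal/mol apart, which counts as about the same. Path 1 and path 2 lie too close to name a winner.

Next, the geometry of the two saddle points, reached from the same pair of molecules. What I want from each is how the pair of new bonds looks there, one path at a time. Bond orders are Wiberg bond orders in the IAO basis, at B3LYP-D3(BJ)/def2-SVP. The transition state is early in both paths.

Two distances describe each saddle point. C9-C2 at the transition state of path 1, 2.38 Å, is shorter than C5-C4, 2.62 Å. Same question for the other pairing, where C9 meets C4 and C5 meets C2. Path 2 has 2.47 Å for C9-C4 and 2.50 Å for C5-C2 at the transition state of path 2, and at the transition state of path 2, C5-C2 and C9-C4 are about equally far along. Setting the two side by side on bond order, the two paths are about the same in the mean share of their change in bond order that the two forming bonds have made and the synchronicity, all at the transition state.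

Now the two ring products, each measured against the same starting pair. Here the reaction energy in electronic energy between the separate, relaxed molecules of the two sides at ωB97M-V/def2-TZVP//B3LYP-D3(BJ)/def2-SVP in the gas phase on path 1, -80.1 kcal/mol, is lower than that on path 2, -78.8 kcal/mol.

One last comparison, from the level used for the geometries: the barrier in electronic energy above the separated molecules at B3LYP-D3(BJ)/def2-SVP in the gas phase on path 1, -0.2 kcal/mol, and that on path 2, -0.3 kcal/mol, are about the same.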